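What does one group on the alkene do to the barrier when a five-membered ring closes onto it?

Take the propanoyl case as drawn: `CC[C:9]#[N+:3][CH2-:7].CCC(=O)[C:6](C)=[CH2:1]>>CCC(=O)[C@@:6]1(C)[C:9](CC)=[N:3][CH2:7][CH2:1]1`. The molecule `[CH2-:7][N+:3]#[C:9]CC` carries an ethyl group on C9 and a methylene end at C7. The alkene `[CH2:1]=[C:6](C)C(=O)CC` has its methylene end at C1, and C6 holds a methyl group and the propanoyl group. Two bonds form, C9-C6 and C7-C1, and C6-C1 drops to a single bond. The product is a five-membered ring with a carbon-nitrogen double bond in it.

The second reaction is the same but for one group: `CC[C:9]#[N+:3][CH2-:7].C[C:6](C1OCCO1)=[CH2:1]>>CC[C:9]1=[N:3][CH2:7][CH2:1][C@@:6]1(C)C1OCCO1`. Here the alkene is `[CH2:1]=[C:6](C)C1OCCO1`, and the 1,3-dioxolan-2-yl group stands on C6 in place of the propanoyl group. The varied group sits directly on C6, an atom that gains a bond, and C1 is the next atom along.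

That leaves a few practical questions. How high is the barrier in each case? Does the new bond at C6 feel the swap? Does the new bond at C1, one atom away, feel it too? And how evenly do the two new bonds grow?

For the energies that come now, unless the sentence names something else, read every energy as electronic energy at ωB97M-V/def2-TZVP on geometries from B3LYP-D3(BJ)/def2-SVP in the gas phase and every barrier as measured from the separated molecules. In the calculation, going from the propanoyl member to the 1,3-dioxolan-2-yl member raises the barrier in electronic energy above the separated molecules at ωB97M-V/def2-TZVP//B3LYP-D3(BJ)/def2-SVP in the gas phase by 5.1 kcal/mol, from -0.3 kcal/mol to 4.8 kcal/mol.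

Now the transition states, bond by bond. By bond order is meant the Wiberg bond order in the IAO basis, at B3LYP-D3(BJ)/def2-SVP. The bond to look at now is C9-C6, on the very carbon that carries the changed group. How far has it come? The computed structures answer with this comparison: the share of its change in bond order that C9-C6 has made at the transition state of the propanoyl member, 14%, is smaller than that at the transition state of the 1,3-dioxolan-2-yl member, 21%.

Then comes C7-C1, at the methylene end of the alkene, and with it the average over both new bonds. Here the two members are about the same in the mean share of their change in bond order that the two forming bonds have made and the share of its change in bond order that C7-C1 has made, all at the transition state. How do the two new bonds stand against each other in the 1,3-dioxolan-2-yl member? At the transition state of the 1,3-dioxolan-2-yl member, C7-C1 and C9-C6 are about equally far along.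

On the evenness of the two bonds, the synchronicity at the transition state of the 1,3-dioxolan-2-yl member, 0.94, is larger than that at the transition state of the propanoyl member, 0.71. As for where on the path the saddle point sits, the transition state is early in both members.

Where does each step end? With the product ring closed, the reaction energy in electronic energy between the separate, relaxed molecules of the two sides at ωB97M-V/def2-TZVP//B3LYP-D3(BJ)/def2-SVP in the gas phase for the 1,3-dioxolan-2-yl member, -78.6 kcal/mol, is lower than that for the propanoyl member, -76.0 kcal/mol.

The barrier can also be read with the method behind the geometries, where the barrier in electronic energy above the separated molecules at B3LYP-D3(BJ)/def2-SVP in the gas phase for the 1,3-dioxolan-2-yl member, 1.4 kcal/mol, is higher than that for the propanoyl member, -4.1 kcal/mol.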